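Student: If someone sees only the drawn structures of this step, how high a barrier and what kind of transition state do they arrive at, and what does the calculation give?

The forecaster could see the two reactants, `C=[CH:7][CH:2](C)[OH:3]` and `O=[C:1]=[NH:8]`, the two products, `C[CH:2]=[O:3]` and `C=[CH:7][C:1](=O)[NH2:8]`, and the list of bonds that change. It saw no energy, no length and no bond order. Let us read the drawings ourselves. In the alcohol, C2 carries the hydroxyl group O3-H3, a methyl group and the vinyl carbon C7. In the other reactant, C1 sits between an oxygen and N8. In the products, C7 is bonded to C1 and the former H3 is bonded to N8. So C1-C7 forms, N8-H3 forms, C2-C7 breaks and O3-H3 breaks. C2-O3 rises to a double bond, and C1-N8 drops to a single bond. The reacting atoms C1, C7, C2, O3, H3 and N8 form a ring of six atoms at the transition state.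

Now the forecast. The forecaster reasoned that breaking the bond between C2 and C7 should be costly, since it judged that bond strong and unactivated. It mistakenly thought the vinyl group a poor migrating group, because its orbital would have to swing from C2 to C1; in fact vinyl groups generally migrate well to electrophilic centres, helped by their π bond. The forecaster argued that some of the cost would be repaid by the carbonyl group developing at C2 and O3, by an electrophilic C1 and by a basic N8. It expected the bending of the second reactant to add a cost of distortion. From all this the forecaster concluded that the barrier should be high. On the geometry, the forecaster pictured H3 as substantially handed over to N8 at the transition state, so that O3-H3 should be clearly stretched. It expected negative charge on O3 to push the vinyl group out. The forecaster judged the carbon transfer to be about evenly divided between C2 and C1, so it expected a long C1-C7 contact. Weighing all four bonds, the forecaster judged that the transition state would be central.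

The saddle point and the energies are the RGD1 data set's: electronic energies at B3LYP-D3/TZVP in the gas phase, each side as the set optimised it, each molecule on its own. The set assigned the saddle point to this reaction with a trained classifier and reports no path followed from it at a DFT level. Bond orders (Wiberg, IAO basis) and IAO charges are ours, at B3LYP-D3(BJ)/def2-SVP on the set's geometries.

Take the geometry of the six-membered ring at the new carbon-carbon bond. The optimised saddle point has C1-C7 at 1.70 Å at the transition state, and the forecast of 2.00 Å for C1-C7 is 0.30 Å longer than the calculated value. The bond that C7 gives up appears as C2-C7 at 1.85 Å. Next the hydrogen, which sits between O3 and N8. The calculation finds O3-H3 at 1.11 Å and N8-H3 at 1.40 Å. On the oxygen side of that pair, the forecast of 1.35 Å for O3-H3 is 0.24 Å longer than the calculated value.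

Lengths of different kinds of bond are awkward to set side by side, and bond orders help here. For the two carbon-carbon bonds: C1-C7 has made 67% of its change in bond order, and C2-C7 has made 42% of its change in bond order. For the two bonds to hydrogen: O3-H3 has made 40% of its change in bond order, and N8-H3 has made 40% of its change in bond order. At the transition state, C1-C7 is further along than C2-C7. The two bonds that only change their order stand at C2-O3 with a bond order of 1.25 at the transition state and C1-N8 with a bond order of 1.51. On average the four forming and breaking bonds stand at 47% of their change in bond order. That brings us to the look of the saddle point as a whole: the blind forecast that the transition state would be central holds: the transition state is central.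

The energies remain. Comparing products with reactants, the computed energies give a reaction energy that comes to -6.6 kcal/mol. The back reaction meets a reverse barrier above the separate products that comes to 52.0 kcal/mol. In the forward direction the saddle point means a 45.5 kcal/mol barrier above the separate reactants, and the blind forecast of 50.0 kcal/mol for the barrier lies 4.5 kcal/mol over the calculated value.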